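In the pyrone `O=c1o[cH:6][c:8](-c2ccccc2)[cH:3][cH:5]1`, the ring oxygen sits on C6, the phenyl group sits on C8, and the carbonyl carbon is bonded to C5, while C3 carries a hydrogen. In the alkyne `OC[C:2]#[CH:4]`, the hydroxymethyl group sits on C2, and C4 is the terminal carbon of the triple bond. The reaction as drawn is `O=c1o[cH:6][c:8](-c2ccccc2)[cH:3][cH:5]1.OC[C:2]#[CH:4]>>O=C1O[C@@H:6]2[C:8](c3ccccc3)=[CH:3][C@H:5]1[C:2](CO)=[CH:4]2`. As drawn, from left to right, this step is a Diels-Alder reaction of a 2-pyrone with an alkyne. The new bonds are C5-C2 and C6-C4. In the product, C3-C8 and C2-C4 are drawn as double bonds.

The forecaster reasoned that the pyrone ring must give up aromatic-like stabilization on the way to the transition state. It reasoned that the lactone group would make the diene less nucleophilic. The forecaster argued that an alkyne with no electron-withdrawing group would give a poor orbital match. It also expected a cost for bending the linear alkyne. The phenyl group on C8 was thought to help slightly by raising the filled orbital of the diene. The forecaster concluded that the costs would outweigh that help. For the whole step, the forecaster reasoned that turning two pi bonds into two sigma bonds should release energy. It argued that the lost stabilization and the twisted bicyclic product would eat into that gain.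

What remains to be asked is how high the transition state stands, and in which kind of energy. Unless something else is named, an energy here is an electronic energy at ωB97M-V/def2-TZVP on geometries from B3LYP-D3(BJ)/def2-SVP in the gas phase, and a barrier is counted from the separated molecules. The calculation gives a 19.4 kcal/mol barrier in electronic energy above the separated molecules at ωB97M-V/def2-TZVP//B3LYP-D3(BJ)/def2-SVP in the gas phase. The blind forecast of 30.0 kcal/mol for the barrier in electronic energy above the separated molecules at ωB97M-V/def2-TZVP//B3LYP-D3(BJ)/def2-SVP in the gas phase was 10.6 kcal/mol too high.

Zero-point energy is the next term, and with it comes a 20.3 kcal/mol barrier in electronic energy with zero-point energy above the separated molecules at ωB97M-V/def2-TZVP//B3LYP-D3(BJ)/def2-SVP in the gas phase. Enthalpy is next, with a 19.8 kcal/mol barrier in enthalpy above the separated molecules at ωB97M-V/def2-TZVP//B3LYP-D3(BJ)/def2-SVP in the gas phase. Activation in the sense that enters the rate of a step is the cost of reaching the transition state once thermal motion at a given temperature and pressure is counted. For this step the calculation has a 33.0 kcal/mol barrier in free energy (harmonic, 1 atm) above the separated molecules at ωB97M-V/def2-TZVP//B3LYP-D3(BJ)/def2-SVP in the gas phase. Going from electronic energy to free energy (harmonic, 1 atm) at B3LYP-D3(BJ)/def2-SVP in the gas phase raises the barrier, counted from the separated molecules, by 13.6 kcal/mol. A different treatment of the low modes yields a 33.6 kcal/mol barrier in free energy (low modes after Grimme, 1 atm) above the separated molecules at ωB97M-V/def2-TZVP//B3LYP-D3(BJ)/def2-SVP in the gas phase. A change of standard state yields a 31.1 kcal/mol barrier in free energy (harmonic, 1 M) above the separated molecules at ωB97M-V/def2-TZVP//B3LYP-D3(BJ)/def2-SVP in the gas phase. With both choices applied, the figure is a 31.7 kcal/mol barrier in free energy (low modes after Grimme, 1 M) above the separated molecules at ωB97M-V/def2-TZVP//B3LYP-D3(BJ)/def2-SVP in the gas phase.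

The step ends with a reaction energy of -38.1 kcal/mol in electronic energy between the minima at the two ends of the path at ωB97M-V/def2-TZVP//B3LYP-D3(BJ)/def2-SVP in the gas phase. The same minima show a reaction energy of -35.3 kcal/mol in electronic energy between the minima at the two ends of the path at B3LYP-D3(BJ)/def2-SVP in the gas phase. The full step has a reaction energy of -43.3 kcal/mol in electronic energy between the separate, relaxed molecules of the two sides at ωB97M-V/def2-TZVP//B3LYP-D3(BJ)/def2-SVP in the gas phase. The blind forecast of -17.0 kcal/mol for the reaction energy in electronic energy between the separate, relaxed molecules of the two sides at ωB97M-V/def2-TZVP//B3LYP-D3(BJ)/def2-SVP in the gas phase was 26.3 kcal/mol too high.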